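The forecaster thought of the three-membered ring before anything else on the page. The step as drawn is `C[CH:3]1[O:8][C:1]1(O)C(O)C[CH3:5]>>C[CH2:3][CH2:5]CC(O)[C:1](O)=[O:8]`. Reading the left side as one would at the desk, C1, O8 and C3 make up that ring. C1 also bears a hydroxyl group and the side chain, and C3 bears a methyl group and one hydrogen. The side chain runs from C1 through a carbon with a second hydroxyl group and then a methylene carbon to C5, a methyl end that holds H5. On the right the ring is gone, the carbon chain is straight, and C1 sits in an acid group. Two bonds form, C5-C3 and C3-H5. Three break: C3-O8, C3-C1 and C5-H5. C1-O8 rises to a double bond. So C3 moves from one end of the chain to the other.

The forecaster pictured C3 leaving as a carbene-like fragment with its methyl group and its own hydrogen. It reasoned that this fragment would insert into the C5-H5 bond and that C1 and O8 would relax into the acid group. The forecaster judged that so many bonds changing in one event would demand a highly organised transition state. It expected the hydroxyl on C1 and the methyl on C3 to help a little. The forecaster argued that this help could not offset the cost of cleaving both ring bonds at C3 while stretching C5-H5. The forecaster inferred its barrier from that cost. The forecaster pictured a carbene-type insertion in which the hydrogen transfer would lead. It expected C3-H5 to be fairly short at the saddle point and C5-C3 to be still long. The forecaster reasoned that old bonds mostly broken and a new carbon-carbon bond not yet made would place the transition state near neither end. It concluded that the transition state would be central.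

Now to the computed saddle point. It has a single imaginary frequency of 570i cm-1. The place to begin is the hydrogen between C5 and C3. The optimised structure has C3-H5 at 1.25 Å at the transition state. The forecast of 1.35 Å for C3-H5 is 0.10 Å longer than the calculated value and counts as a hit. The finished bond has C3-H5 at 1.10 Å at the product end of the path. For the bond that H5 leaves, the path has C5-H5 at 1.10 Å at the reactant end of the path and C5-H5 at 1.27 Å at the transition state. The new carbon-carbon bond comes next, with C5-C3 at 1.89 Å. The forecast of 2.30 Å for C5-C3 is 0.41 Å longer than the calculated value. The finished bond has C5-C3 at 1.54 Å at the product end of the path. That leaves the two ring bonds at C3. One of them has C3-O8 at 1.46 Å at the reactant end of the path and C3-O8 at 2.44 Å at the transition state. The other has C3-C1 at 1.47 Å at the reactant end of the path and C3-C1 at 1.71 Å at the transition state.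

Next comes the energy of the step. The level is M06-2X/def2-TZVP//B3LYP-D3(BJ)/def2-SVP in the gas phase and the energies are given in electronic energy, unless something else is named; a barrier is counted from the minimum at the reactant end of the path. The barrier in electronic energy above the minimum at the reactant end of the path in the gas phase, always with the saddle point and the minima on both sides as optimised at B3LYP-D3(BJ)/def2-SVP, comes to 66.4 kcal/mol at B3LYP-D3(BJ)/def2-SVP, 65.4 kcal/mol at ωB97M-V/def2-TZVP and 67.6 kcal/mol at M06-2X/def2-TZVP. The blind forecast of 65.0 kcal/mol for the barrier in electronic energy above the minimum at the reactant end of the path at M06-2X/def2-TZVP//B3LYP-D3(BJ)/def2-SVP in the gas phase lies 2.6 kcal/mol under the calculated value. Taking the step from end to end, the energy comes out as a -32.7 kcal/mol reaction energy in electronic energy between the minima at the two ends of the path at M06-2X/def2-TZVP//B3LYP-D3(BJ)/def2-SVP in the gas phase.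

What remains is the state of each bond at the saddle point. By bond order is meant the Wiberg bond order in the IAO basis, by charge the IAO charge, at B3LYP-D3(BJ)/def2-SVP. Start with the ring again. The bond order of C3-O8 at the transition state, 0.11, is smaller than that of C3-C1, 0.69. C3-O8 has made 88% of its change in bond order at the transition state, and C3-C1 has made 27% of its change in bond order. Along the path C3-O8 changes before C3-C1. For the hydrogen in transit, C5-H5 has made 56% of its change in bond order at the transition state, and C3-H5 has made 45% of its change in bond order. C5-C3 has made 48% of its change in bond order. The carbon that becomes the acid carbon shares with its oxygen a C1-O8 bond order of 1.37. That oxygen carries a charge of -0.44 e on O8 at the reactant end of the path and a charge of -0.65 e on O8 at the transition state. C3 carries a charge of 0.05 e on C3 at the reactant end of the path and a charge of -0.16 e on C3 at the transition state. Along the path the bonds change in one stage. On average the several forming and breaking bonds stand at 53% of their change in bond order at the transition state. The blind forecast that the transition state would be central holds: this is a central transition state.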